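The ring in which the bonds change can be read from `CC(=O)[CH:3]=[N+:6]=[N-:7].c1cc(C[C:8]#[CH:5])co1>>CC(=O)[C@H:3]1[N:6]=[N:7][CH:5]=[C:8]1Cc1ccoc1`: at the saddle point the reacting atoms C3, N6, N7, C5 and C8 form a ring of five atoms. The step drawn here, read from left to right, is a 1,3-dipolar cycloaddition of a diazo compound to an alkyne.

On the left, C3 carries a hydrogen and a carbonyl group and is joined to N6, which is joined to N7. C8 and C5 are the two carbons of the alkyne: C5 is the terminal one, with its hydrogen, and C8 holds the methylene group that leads to the furan ring. Two bonds form, C3-C8 on one side of the ring and N7-C5 on the other. C3-N6 drops to a single bond. C8-C5 is drawn triple on the left and double on the right. At the saddle point the non-reacting carbonyl group on C3 is s-trans: its oxygen lies on the side of its bond to C3 away from the double bond C3-N6.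

What has to be known about any barrier for this step? First, its level of theory. The saddle point and the minima on both sides were optimised at B3LYP-D3(BJ)/def2-SVP in the gas phase, and every other level is a single-point energy on those structures. Two questions stay open. How high is the barrier at the level of the geometry? And how far does that number differ at the other levels?

For the numbers to come, unless something else is named, an energy here is an electronic energy at B3LYP-D3(BJ)/def2-SVP in the gas phase and a barrier is counted from the separated molecules. Take the dispersion term to begin with: at B3LYP-D3(BJ)/def2-SVP, in electronic energy, the D3(BJ) dispersion term lowers the barrier, counted from the separated molecules, by 9.0 kcal/mol. What does B3LYP/6-31G(d) do to the number? In electronic energy in the gas phase, the change from B3LYP-D3(BJ)/def2-SVP to B3LYP/6-31G(d)//B3LYP-D3(BJ)/def2-SVP raises the barrier, counted from the separated molecules, by 7.3 kcal/mol. And ωB97X-D/def2-SVP? In electronic energy in the gas phase, the change from B3LYP-D3(BJ)/def2-SVP to ωB97X-D/def2-SVP//B3LYP-D3(BJ)/def2-SVP raises the barrier, counted from the separated molecules, by 3.4 kcal/mol.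

With the shifts in hand, what are the barriers themselves? The level of the geometry has a barrier of 11.3 kcal/mol at B3LYP-D3(BJ)/def2-SVP in the gas phase, in electronic energy, above the separated molecules. Next comes a barrier of 20.3 kcal/mol at B3LYP/def2-SVP//B3LYP-D3(BJ)/def2-SVP in the gas phase, in electronic energy, above the separated molecules. Then stands a barrier of 18.6 kcal/mol at B3LYP/6-31G(d)//B3LYP-D3(BJ)/def2-SVP in the gas phase, in electronic energy, above the separated molecules. The fourth number is a barrier of 14.7 kcal/mol at ωB97X-D/def2-SVP//B3LYP-D3(BJ)/def2-SVP in the gas phase, in electronic energy, above the separated molecules.

One question remains: what separates the molecules on the left from the product on the right? The level of the geometry has a -50.3 kcal/mol reaction energy at B3LYP-D3(BJ)/def2-SVP in the gas phase, in electronic energy, between the separate, relaxed molecules of the two sides. Next comes a -42.5 kcal/mol reaction energy at B3LYP/def2-SVP//B3LYP-D3(BJ)/def2-SVP in the gas phase, in electronic energy, between the separate, relaxed molecules of the two sides. Then stands a -45.6 kcal/mol reaction energy at B3LYP/6-31G(d)//B3LYP-D3(BJ)/def2-SVP in the gas phase, in electronic energy, between the separate, relaxed molecules of the two sides. The fourth number is a -56.7 kcal/mol reaction energy at ωB97X-D/def2-SVP//B3LYP-D3(BJ)/def2-SVP in the gas phase, in electronic energy, between the separate, relaxed molecules of the two sides.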